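`CC(C)(C)[N:4]([C:9](C)=[O:6])[SiH3:5]`

Bonds to make and break here, Si5-O6 and Si5-N4, read off the drawing: `CC(C)(C)[N:4]([C:9](C)=[O:6])[SiH3:5]>>CC(C)(C)/[N:4]=[C:9](\C)[O:6][SiH3:5]`. As drawn, from left to right, this step is a 1,3-shift of a silyl group from nitrogen to oxygen. The left side, `C[C:9](=[O:6])[N:4]([SiH3:5])C(C)(C)C`, is a silyl amide: N4 carries three groups, namely a tert-butyl group, the silyl group on Si5 and the acetyl carbon C9, which holds a methyl group and the carbonyl oxygen O6. Si5 bears three hydrogens and has N4 as its one heavy neighbour. The right side, `C/[C:9](=[N:4]\C(C)(C)C)[O:6][SiH3:5]`, is a silyl imidate. O6 links C9 to Si5, and N4 has two neighbours, the tert-butyl carbon and C9. Si5-O6 is the new bond and Si5-N4 is lost. N4-C9 rises to a double bond. C9-O6 drops to a single bond.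

Each reaction energy is taken between the reactant and the product, each at its lowest located minimum; all energies are electronic energies in the gas phase; the two levels differ in how the energy is computed, not in the structures: the geometries are those of B3LYP-D3(BJ)/def2-SVP. This step's reaction energy is -0.1 kcal/mol at B3LYP-D3(BJ)/def2-SVP and -1.3 kcal/mol at ωB97M-V/def2-TZVP: the reaction energy shifts by -1.2 kcal/mol. For this class (198 counted steps), the median shift is -1.7 kcal/mol, with eight of ten between -2.9 kcal/mol and -1.3 kcal/mol; this step is among those counted and lies over that span. As to a further step of the class, the reaction energy at ωB97M-V/def2-TZVP is estimated as the one at B3LYP-D3(BJ)/def2-SVP less 1.7 kcal/mol; 1.2 kcal/mol is the margin, as far as that span reaches from the median; the margin is on the shift between the two levels alone, not on how accurate either level is. Applied to this step, the rule turns -0.1 kcal/mol into -1.8 kcal/mol (less 1.7 kcal/mol), against -1.3 kcal/mol at ωB97M-V/def2-TZVP; the two values lie 0.5 kcal/mol apart, inside the margin; since the margin is the span's longer side, a step beyond the end nearer the median can still lie inside it.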